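`COC(=O)[CH-:7][N+:6](=O)[O-].CO/[CH:8]=[CH:3]/[N+:5](=O)[O-]`

I start with what is drawn. C7 carries a formal negative charge, and it bears an ester group and the nitro group at N6. Its partner is an alkene. C8 bears a methoxy group and a hydrogen. C3, the other alkene carbon, bears the nitro group at N5. That is the whole cast.

Here is the step as drawn: `COC(=O)[CH-:7][N+:6](=O)[O-].CO/[CH:8]=[CH:3]/[N+:5](=O)[O-]>>COC(=O)[C@@H:7]([N+:6](=O)[O-])[C@@H:8](OC)[CH:3]=[N+:5]([O-])[O-]`.

As drawn, from left to right, this step is a conjugate addition to a nitroalkene.

I read the changes off the two sides. C7-C8 forms. C8-C3 drops to a single bond. C3-N5 rises to a double bond, and the double bond from N5 to oxygen drops to a single bond. The drawn negative charge leaves C7 and ends on the oxygens at N5. So one anion goes in and one anion comes out.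

What would someone foresee from these structures alone? The forecaster reasoned that two stabilizing groups on C7 would make a poor donor. It reasoned that the methoxy group would lower the electrophilicity at C8. It expected these two points to slow the step. The forecaster thought the anion formed at C3 and N5 would be a strong charge sink. It judged that a new carbon-carbon bond in place of a pi bond should release energy, and that the lost stabilization of the nucleophile should keep that gain in check. The forecaster concluded that the step should need a barrier above the separated molecules and should end downhill.

How high is the climb? I fix the ground first: energies are given in electronic energy at ωB97M-V/def2-TZVP//B3LYP-D3(BJ)/ma-def2-SVP (with p functions on hydrogen) in a conductor-like polarizable continuum model of dimethyl sulfoxide, unless something else is named, and a barrier is counted from the separated molecules; the geometries were optimised in that medium too.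

For the bare electronic energy the calculation gives a 7.1 kcal/mol barrier in electronic energy above the separated molecules at ωB97M-V/def2-TZVP//B3LYP-D3(BJ)/ma-def2-SVP (with p functions on hydrogen) in a conductor-like polarizable continuum model of dimethyl sulfoxide.

The blind forecast of 12.0 kcal/mol for the barrier in electronic energy above the separated molecules at ωB97M-V/def2-TZVP//B3LYP-D3(BJ)/ma-def2-SVP (with p functions on hydrogen) in a conductor-like polarizable continuum model of dimethyl sulfoxide lies 4.9 kcal/mol over the calculated value.

That is one number for one saddle point. I will now walk it through the other kinds of energy, and I keep the separated molecules as my zero for now.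

Zero-point energy comes next, and the saddle point then carries an 8.0 kcal/mol barrier in electronic energy with zero-point energy above the separated molecules at ωB97M-V/def2-TZVP//B3LYP-D3(BJ)/ma-def2-SVP (with p functions on hydrogen) in a conductor-like polarizable continuum model of dimethyl sulfoxide. Enthalpy is the next kind, with a 7.8 kcal/mol barrier in enthalpy above the separated molecules at ωB97M-V/def2-TZVP//B3LYP-D3(BJ)/ma-def2-SVP (with p functions on hydrogen) in a conductor-like polarizable continuum model of dimethyl sulfoxide. Free energy in its harmonic form brings a 20.7 kcal/mol barrier in free energy (harmonic, 1 atm) above the separated molecules at ωB97M-V/def2-TZVP//B3LYP-D3(BJ)/ma-def2-SVP (with p functions on hydrogen) in a conductor-like polarizable continuum model of dimethyl sulfoxide.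

Now the soft vibrations. The treatment of low modes after Grimme places each vibration's entropy between that of a harmonic oscillator and that of a free rotor, the softer the vibration the closer to the rotor, while zero-point energy and enthalpy stay harmonic. With that treatment I arrive at a 21.7 kcal/mol barrier in free energy (low modes after Grimme, 1 atm) above the separated molecules at ωB97M-V/def2-TZVP//B3LYP-D3(BJ)/ma-def2-SVP (with p functions on hydrogen) in a conductor-like polarizable continuum model of dimethyl sulfoxide.

The standard state is the last thing I change. The harmonic free energy now stands at an 18.8 kcal/mol barrier in free energy (harmonic, 1 M) above the separated molecules at ωB97M-V/def2-TZVP//B3LYP-D3(BJ)/ma-def2-SVP (with p functions on hydrogen) in a conductor-like polarizable continuum model of dimethyl sulfoxide. The version with treated low modes stands at a 19.8 kcal/mol barrier in free energy (low modes after Grimme, 1 M) above the separated molecules at ωB97M-V/def2-TZVP//B3LYP-D3(BJ)/ma-def2-SVP (with p functions on hydrogen) in a conductor-like polarizable continuum model of dimethyl sulfoxide.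

Now the starting point. The separated molecules are one zero. The complex of the two partners, the minimum at the reactant end of the path, is the other. Same saddle point, different zero.

I count from that complex, in electronic energy, and I find a 13.7 kcal/mol barrier in electronic energy above the complex of the two partners at ωB97M-V/def2-TZVP//B3LYP-D3(BJ)/ma-def2-SVP (with p functions on hydrogen) in a conductor-like polarizable continuum model of dimethyl sulfoxide. Enthalpy from the same complex shows a 13.0 kcal/mol barrier in enthalpy above the complex of the two partners at ωB97M-V/def2-TZVP//B3LYP-D3(BJ)/ma-def2-SVP (with p functions on hydrogen) in a conductor-like polarizable continuum model of dimethyl sulfoxide. Harmonic free energy from that complex comes to a 15.7 kcal/mol barrier in free energy (harmonic, 1 atm) above the complex of the two partners at ωB97M-V/def2-TZVP//B3LYP-D3(BJ)/ma-def2-SVP (with p functions on hydrogen) in a conductor-like polarizable continuum model of dimethyl sulfoxide. With low modes after Grimme the same complex yields a 14.9 kcal/mol barrier in free energy (low modes after Grimme, 1 atm) above the complex of the two partners at ωB97M-V/def2-TZVP//B3LYP-D3(BJ)/ma-def2-SVP (with p functions on hydrogen) in a conductor-like polarizable continuum model of dimethyl sulfoxide.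

Where does the step lead?

The path shows a 1.6 kcal/mol reaction energy in electronic energy between the minima at the two ends of the path at ωB97M-V/def2-TZVP//B3LYP-D3(BJ)/ma-def2-SVP (with p functions on hydrogen) in a conductor-like polarizable continuum model of dimethyl sulfoxide.

The same path shows a 4.8 kcal/mol reaction energy in electronic energy between the minima at the two ends of the path at B3LYP-D3(BJ)/ma-def2-SVP (with p functions on hydrogen) in a conductor-like polarizable continuum model of dimethyl sulfoxide.

The two sides show a -9.2 kcal/mol reaction energy in electronic energy between the separate, relaxed molecules of the two sides at ωB97M-V/def2-TZVP//B3LYP-D3(BJ)/ma-def2-SVP (with p functions on hydrogen) in a conductor-like polarizable continuum model of dimethyl sulfoxide.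

The blind forecast of -6.0 kcal/mol for the reaction energy in electronic energy between the separate, relaxed molecules of the two sides at ωB97M-V/def2-TZVP//B3LYP-D3(BJ)/ma-def2-SVP (with p functions on hydrogen) in a conductor-like polarizable continuum model of dimethyl sulfoxide lies 3.2 kcal/mol over the calculated value.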